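Two bonds are at stake in `C[C@H]1[NH:7][C@H:2]1[CH2:4]O>>C[C@H]1[NH+:7]([CH2:4]O)[CH-:2]1`: N7-C4 forms and C2-C4 breaks. In the reactant `C[C@H]1[NH:7][C@H:2]1[CH2:4]O` the hydroxymethyl carbon C4 hangs on the ring carbon C2, and N7 is the ring neighbour of C2. In the product `C[C@@H]1[CH-:2][NH+:7]1[CH2:4]O` the same carbon hangs on N7. The group has moved from one ring atom to the one next to it.

What is left where the group was, and what appears where it arrives? As drawn, C2 keeps the electron pair and bears a formal negative charge, while N7, now with four bonds, bears a formal positive charge. The aziridine ring itself stays closed on both sides of the arrow.

What does the saddle point look like? C4 is passed from C2 to N7, and these two atoms are themselves bonded, so the reacting atoms C2, C4 and N7 form a ring of three atoms at the saddle point.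

How high is the climb, and how does the number depend on the level that is asked? A convention is needed for this: barriers are counted from the minimum at the reactant end of the path; unless something else is named they are given in electronic energy, in the gas phase, at B3LYP-D3(BJ)/def2-SVP. The saddle point and the minima on both sides were optimised there, and every other level is a single point on those geometries.

For the geometry's own level the calculation gives a barrier of 105.3 kcal/mol in electronic energy above the minimum at the reactant end of the path at B3LYP-D3(BJ)/def2-SVP in the gas phase.

What do the other levels give for the same climb? With the same functional and basis set, taken bare of the dispersion term, the calculation gives a barrier of 105.5 kcal/mol in electronic energy above the minimum at the reactant end of the path at B3LYP/def2-SVP//B3LYP-D3(BJ)/def2-SVP in the gas phase. With the next functional the calculation gives a barrier of 105.8 kcal/mol in electronic energy above the minimum at the reactant end of the path at M06-2X/def2-TZVP//B3LYP-D3(BJ)/def2-SVP in the gas phase. With the third functional the calculation gives a barrier of 103.7 kcal/mol in electronic energy above the minimum at the reactant end of the path at ωB97M-V/def2-TZVP//B3LYP-D3(BJ)/def2-SVP in the gas phase.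

Where does the product end of the path lie? The calculation gives a reaction energy of 58.3 kcal/mol in electronic energy between the minima at the two ends of the path at B3LYP-D3(BJ)/def2-SVP in the gas phase. Then comes a reaction energy of 58.5 kcal/mol in electronic energy between the minima at the two ends of the path at B3LYP/def2-SVP//B3LYP-D3(BJ)/def2-SVP in the gas phase. The two remaining levels give a reaction energy of 55.7 kcal/mol in electronic energy between the minima at the two ends of the path at M06-2X/def2-TZVP//B3LYP-D3(BJ)/def2-SVP in the gas phase and a reaction energy of 55.5 kcal/mol in electronic energy between the minima at the two ends of the path at ωB97M-V/def2-TZVP//B3LYP-D3(BJ)/def2-SVP in the gas phase.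

What does the dispersion term do to the barrier? According to the calculation, at B3LYP-D3(BJ)/def2-SVP, in electronic energy, the D3(BJ) dispersion term moves the barrier, counted from the minimum at the reactant end of the path, by 0.2 kcal/mol, which counts as about the same.

How does the barrier move against the geometry's own level when the functional and basis set are changed? According to the calculation, going from B3LYP-D3(BJ)/def2-SVP to M06-2X/def2-TZVP//B3LYP-D3(BJ)/def2-SVP, in electronic energy in the gas phase, moves the barrier, counted from the minimum at the reactant end of the path, by 0.5 kcal/mol, which counts as about the same. In the remaining case, going from B3LYP-D3(BJ)/def2-SVP to ωB97M-V/def2-TZVP//B3LYP-D3(BJ)/def2-SVP, in electronic energy in the gas phase, lowers the barrier, counted from the minimum at the reactant end of the path, by 1.7 kcal/mol.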